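I start with the drawing: `C[N+:9]#[C-:10].CS[c:11]1[n:3][n:4][c:5](SC)[n:8][n:6]1>>CS[C@:11]12/[C:10](=[N:9]\C)[C@:5](SC)([N:4]=[N:3]1)[N:8]=[N:6]2`. A methylthio group sits on C11 and another on C5. The tetrazine is a six-membered ring with four nitrogens. C10 is the terminal carbon of the isocyanide. It is joined to N9, and N9 carries a methyl group. Two bonds must form, C10-C11 and C10-C5, so C10 ends up bridging the two ring carbons. In the product N3 and N4 are doubly bound, and so are N6 and N8. C10 carries a double bond to N9.

The step drawn here, read from left to right, is a [4+1] cycloaddition of an isocyanide to a 1,2,4,5-tetrazine.

What should the barrier depend on? The forecaster pictured C10 as both a lone-pair donor and an acceptor. It reasoned that a low-lying empty orbital on the ring carbons would make the tetrazine a good partner. The methylthio groups were expected to push electron density into the ring and blunt that acceptor character. The ring would also have to pucker to bring C11 and C5 toward C10, and that distortion should cost energy.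

And the energy of the whole step? The forecaster reasoned that two new carbon-carbon bonds and the change from isocyanide to imine should pay strongly. It thought that the tetrazine ring would give up some stabilization, and that the bicyclic skeleton would cost energy. It concluded that the step should run downhill.

Now I need an energy scale. Unless something else is named, an energy here is an electronic energy at ωB97M-V/def2-TZVP on geometries from B3LYP-D3(BJ)/def2-SVP in the gas phase, and a barrier is counted from the separated molecules.

I take the bare saddle point first. The calculation gives a 20.1 kcal/mol barrier in electronic energy above the separated molecules at ωB97M-V/def2-TZVP//B3LYP-D3(BJ)/def2-SVP in the gas phase. The blind forecast of 22.0 kcal/mol for the barrier in electronic energy above the separated molecules at ωB97M-V/def2-TZVP//B3LYP-D3(BJ)/def2-SVP in the gas phase was 1.9 kcal/mol too high, which counts as a hit.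

I move on one kind of energy at a time. Zero-point energy comes next, and I get a 20.7 kcal/mol barrier in electronic energy with zero-point energy above the separated molecules at ωB97M-V/def2-TZVP//B3LYP-D3(BJ)/def2-SVP in the gas phase. Enthalpy is the next stop, with a 20.5 kcal/mol barrier in enthalpy above the separated molecules at ωB97M-V/def2-TZVP//B3LYP-D3(BJ)/def2-SVP in the gas phase.

The free energy of activation is the free-energy difference between the saddle point and the separated molecules, the quantity that enters a rate.

The harmonic treatment comes first, and I read a 29.4 kcal/mol barrier in free energy (harmonic, 1 atm) above the separated molecules at ωB97M-V/def2-TZVP//B3LYP-D3(BJ)/def2-SVP in the gas phase. Changing the standard state brings a 27.5 kcal/mol barrier in free energy (harmonic, 1 M) above the separated molecules at ωB97M-V/def2-TZVP//B3LYP-D3(BJ)/def2-SVP in the gas phase. Treating the low modes separately brings a 31.3 kcal/mol barrier in free energy (low modes after Grimme, 1 atm) above the separated molecules at ωB97M-V/def2-TZVP//B3LYP-D3(BJ)/def2-SVP in the gas phase. The last variant is a 29.4 kcal/mol barrier in free energy (low modes after Grimme, 1 M) above the separated molecules at ωB97M-V/def2-TZVP//B3LYP-D3(BJ)/def2-SVP in the gas phase.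

Where does the step lead? I note a reaction energy in electronic energy between the minima at the two ends of the path at B3LYP-D3(BJ)/def2-SVP in the gas phase that comes to 11.5 kcal/mol. I also have a reaction energy in electronic energy between the minima at the two ends of the path at ωB97M-V/def2-TZVP//B3LYP-D3(BJ)/def2-SVP in the gas phase that comes to 6.8 kcal/mol. Then I have a reaction energy in electronic energy between the separate, relaxed molecules of the two sides at ωB97M-V/def2-TZVP//B3LYP-D3(BJ)/def2-SVP in the gas phase that comes to -0.3 kcal/mol. The blind forecast of -12.0 kcal/mol for the reaction energy in electronic energy between the separate, relaxed molecules of the two sides at ωB97M-V/def2-TZVP//B3LYP-D3(BJ)/def2-SVP in the gas phase was 11.7 kcal/mol too low.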